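Let us start with what sits on the reacting atoms, and draw the first member on the board: `CS/[CH:4]=[CH:8]/[CH:3]=[CH2:5].C1CC([CH:9]=[O:7])C1>>CS[C@H:4]1[CH:8]=[CH:3][CH2:5][C@@H:9](C2CCC2)[O:7]1`. On the left stands the diene `[CH2:5]=[CH:3]/[CH:8]=[CH:4]/SC`, with a methylthio group on its end carbon C4 and two hydrogens on its other end carbon C5. Beside it we draw the aldehyde `[O:7]=[CH:9]C1CCC1`, whose carbonyl carbon C9 carries a cyclobutyl group and one hydrogen. Two bonds form, C5-C9 and C4-O7, and the reacting atoms make a ring of six atoms at the transition state. Following the drawing through to the product `CS[C@H:4]1[CH:8]=[CH:3][CH2:5][C@@H:9](C2CCC2)[O:7]1`, we see that C3-C8 rises to a double bond. C5-C3 and C8-C4 each drop to a single bond, and C9-O7 drops to a single bond too.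

The aldehyde and the bonds that form stay the same in all four members. Only the group on C4 varies. Besides the methylthio diene we have the methyl diene `[CH2:5]=[CH:3]/[CH:8]=[CH:4]/C`, the fluoro diene `[CH2:5]=[CH:3]/[CH:8]=[CH:4]/F` and the acetyl diene `[CH2:5]=[CH:3]/[CH:8]=[CH:4]/C(C)=O`. So the varied group sits directly on a reacting atom, the carbon that will bond to O7, and at the far end of the diene from C5. We can sort the four by the atom that touches C4. In the methylthio member it is sulfur and in the fluoro member it is fluorine. In the methyl and acetyl members it is carbon, and in the acetyl member that carbon belongs to a second carbonyl group, drawn right next to the diene.

We ask what a forecaster expected from these drawings alone. The forecaster reasoned that the aldehyde would be only weakly activated. It reasoned that the diene would supply the filled orbital and the carbonyl group the empty one. The forecaster concluded that the barrier would drop as the diene became more electron-rich and would rise as it became more electron-poor. The forecaster judged the methylthio group to be the strongest donor of the four. It reasoned that sulfur lone pairs would raise the filled orbital the most, and it expected the lowest barrier there. The methyl group should be a mild donor and should give the next barrier up. The fluoro group was expected to pull electron density away and to put its barrier above the methyl one. The acetyl group should be a conjugated acceptor that strongly lowers the filled orbital, and the forecaster expected the highest barrier of the four there.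

Before we write any energy, we agree on terms: unless something else is named, an energy here is an electronic energy at ωB97M-V/def2-TZVP on geometries from B3LYP-D3(BJ)/def2-SVP in the gas phase and a barrier is counted from the separated molecules. The blind forecast that the barriers would rise in the order the methylthio member, the methyl member, the fluoro member and the acetyl member holds as far as the calculation tells them apart: in rising order of the barrier in electronic energy above the separated molecules at ωB97M-V/def2-TZVP//B3LYP-D3(BJ)/def2-SVP in the gas phase: the methylthio member, 20.1 kcal/mol; the fluoro member, 21.6 kcal/mol, and the methyl member, 22.1 kcal/mol, about the same; the acetyl member, 24.9 kcal/mol. Across the four members the calculation finds a range of 4.8 kcal/mol between the lowest and the highest value of the barrier in electronic energy above the separated molecules at ωB97M-V/def2-TZVP//B3LYP-D3(BJ)/def2-SVP in the gas phase in the series.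

What else changes from member to member? We take one quantity at a time, starting with the energy of the whole reaction. In the calculation, in rising order of the reaction energy in electronic energy between the separate, relaxed molecules of the two sides at ωB97M-V/def2-TZVP//B3LYP-D3(BJ)/def2-SVP in the gas phase: the fluoro member, -35.9 kcal/mol; the methyl member, -29.2 kcal/mol; the methylthio member, -28.0 kcal/mol, and the acetyl member, -27.0 kcal/mol, about the same. Does the reaction energy go along with the barrier here? Among the four members, in two of the four pairs that differ in both, the lower barrier in electronic energy above the separated molecules at ωB97M-V/def2-TZVP//B3LYP-D3(BJ)/def2-SVP in the gas phase goes with the lower reaction energy between the separate, relaxed molecules of the two sides, in the other two with the higher: the two do not go one way together; in one further pair the barrier differs though the reaction energy does not.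

We turn now to the transition states themselves. For what comes next, charges are IAO charges and bond orders are Wiberg bond orders in the IAO basis, at B3LYP-D3(BJ)/def2-SVP. Look at the distance across C5-C9 in each member. Across the optimised structures, in rising order of the length of C5-C9 at the transition state: the methylthio member, 1.92 Å; the acetyl member, 1.97 Å; the methyl member, 2.02 Å; the fluoro member, 2.06 Å. Does the C5-C9 distance at the transition state go along with the barrier here? Among the four members, in three of the five pairs that differ in both, the lower barrier in electronic energy above the separated molecules at ωB97M-V/def2-TZVP//B3LYP-D3(BJ)/def2-SVP in the gas phase goes with the shorter C5-C9 distance at the transition state, in the other two with the longer: the two do not go one way together.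

Then we go to C4, the atom that bears the varied group. On the computed charges, in rising order of the charge on C4 at the transition state: the methylthio member, -0.14 e; the acetyl member, -0.05 e; the methyl member, 0.03 e; the fluoro member, 0.30 e. Does the charge on C4 at the transition state go along with the barrier here? Among the four members, in three of the five pairs that differ in both, the lower barrier in electronic energy above the separated molecules at ωB97M-V/def2-TZVP//B3LYP-D3(BJ)/def2-SVP in the gas phase goes with the more negative charge on C4 at the transition state, in the other two with the more positive: the two do not go one way together.

Across the forming bond from C4 stands O7, the carbonyl oxygen. Here the calculation has it that in rising order of the charge on O7 at the transition state: the methylthio member, -0.52 e; the acetyl member, -0.47 e, and the methyl member, -0.47 e, and the fluoro member, -0.46 e, about the same. We check the carbon pair C5 and C9 in two members. The methylthio member shows C5 with a charge of -0.30 e at the transition state of the methylthio member beside C9 with a charge of 0.18 e. The acetyl member shows C5 with a charge of -0.28 e at the transition state of the acetyl member beside C9 with a charge of 0.17 e.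

How evenly do the two new bonds change? In rising order of the synchronicity at the transition state: the methylthio member, 0.64; the acetyl member, 0.81, and the fluoro member, 0.82, and the methyl member, 0.84, about the same. Two members deserve a closer look at the bonds themselves. At the transition state of the methylthio member, C4-O7 is less advanced than C5-C9, and at the transition state of the acetyl member, C4-O7 is less advanced than C5-C9.

Where on the path does each transition state stand? On average the two forming bonds stand at 40% of their change in bond order at the transition state of the methylthio member, and the transition state of the methylthio member is central. Turning to the acetyl member, on average the two forming bonds stand at 43% of their change in bond order at the transition state of the acetyl member, and the transition state of the acetyl member is central. Then comes the methyl member, where on average the two forming bonds stand at 42% of their change in bond order at the transition state of the methyl member, and the transition state of the methyl member is central. On average the two forming bonds stand at 39% of their change in bond order at the transition state of the fluoro member, and the transition state of the fluoro member is early.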